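Which bonds have to be made and broken in `[H]/N=[C:8](\N)[CH2:9][NH:7][N:3](C)C>>[NH:7]=[CH2:9].[H]/N=[C:8](\N)[N:3](C)C`? Steps of two public data sets, computed anew, with the same pattern of forming, breaking and order-changing bonds between the same elements make up its class. One bond forms, N3-C8. Two bonds break, C9-C8 and N3-N7. C9-N7 rises to a double bond.

What sits at these four atoms in the reactant? C8 is the carbon of an amidine group: it carries a doubly bonded nitrogen with one hydrogen, an amino nitrogen and C9. C9 is a methylene group, bonded to C8 and to N7. N7 bears one hydrogen and is bonded to C9 and to N3. N3 carries two methyl groups, so N7 and N3 are the two nitrogens of a hydrazine unit. No atom of the reactant bears a formal charge.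

How are the reacting atoms linked? They lie along one open chain that runs C8, C9, N7, N3, and N3 and C8 are its two ends. At the saddle point these four reacting atoms form a ring of four atoms.

What travels, and what stays? N3 takes its two methyl groups from N7 to C8. Each hydrogen stays on the atom that bears it in the reactant, and the one molecule becomes two.

What is new on the product side? One product is methanimine, `[CH2:9]=[NH:7]`, with its new double bond C9-N7; C9 there bears two hydrogens and N7 one. The other is a guanidine, `[H]/N=[C:8](\N)[N:3](C)C`, with the new bond N3-C8; C8 now bears three nitrogens, and the dimethylamino group N3 has taken the place of C9.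

The geometries come from B3LYP-D3(BJ)/def2-SVP; the barriers, electronic energies in the gas phase, count from the minimum at the reactant end of the path. -3.2 kcal/mol: by so much this step's barrier moves from B3LYP/def2-SVP, 79.4 kcal/mol, to B3LYP-D3(BJ)/def2-SVP, 76.2 kcal/mol. For that change the class's median is -0.7 kcal/mol over 48 steps computed alike; eight of ten lie between -1.4 kcal/mol and 0.0 kcal/mol; this step lies under the lower end of that span. What to allow for on a next step of this class computed alike: 0.7 kcal/mol around the barrier at B3LYP/def2-SVP with the class's median added, as in eight of ten or more of these steps. For this step the sum did not come within the allowance: 78.7 kcal/mol, 2.5 kcal/mol from its barrier at B3LYP-D3(BJ)/def2-SVP; taken as it is, the barrier at B3LYP/def2-SVP misses that at B3LYP-D3(BJ)/def2-SVP by 3.2 kcal/mol; this step is itself among the 48 steps counted.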